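Let us read the groups off the drawing together: `CC(C)C[C:10]([C:4](C)=[O:2])=[C:5]=[O:6].[CH2:7]=[O:8]>>CC(C)C[C:10]1=[C:4](C)[O:2][CH2:7][O:8][C:5]1=[O:6]`. What sits around the reacting atoms? C10 carries an isobutyl group and stands between two carbons. One is C4, which bears a methyl group and the carbonyl oxygen O2. The other is C5, the central carbon of the ketene, doubly bonded to O6. The partner is formaldehyde, with nothing but hydrogens on C7 and a double bond to O8.

Which bonds must change? Two bonds form: O2-C7 and C5-O8. In the drawing, C4-C10 rises to a double bond. O2-C4 drops to a single bond, C10-C5 drops to a single bond, and C7-O8 drops to a single bond. The product is `CC1=C(CC(C)C)C(=O)OCO1`, and its ring has six atoms.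

The step drawn here, read from left to right, is a [4+2] cycloaddition of an alpha-oxoketene with a carbonyl compound to a 1,3-dioxin-4-one.

What would you expect from these structures alone? The forecaster reasoned that an acyl group should make C5 highly electrophilic. The forecaster pictured O8 attacking C5 through an in-plane lone pair, and O2 should donate to C7 the same way. Formaldehyde should be a good partner, being small and polar. The isobutyl group should matter little. The forecaster expected a barrier lower than that of a carbon-carbon diene cycloaddition. For the reaction energy, the forecaster reasoned that two pi bonds would be traded for two sigma carbon-oxygen bonds. It expected the cumulated ketene to become an ordinary ester and a conjugated enol ether. The cost of the ring and lost conjugation between acetyl and ketene should offset this slightly. The forecaster expected a clearly downhill step.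

How high is the climb, then? What follows is electronic energy at ωB97M-V/def2-TZVP on geometries from B3LYP-D3(BJ)/def2-SVP in the gas phase wherever nothing else is named, with each barrier counted from the separated molecules. The calculation gives a barrier of 6.5 kcal/mol in electronic energy above the separated molecules at ωB97M-V/def2-TZVP//B3LYP-D3(BJ)/def2-SVP in the gas phase.

The blind forecast of 9.0 kcal/mol for the barrier in electronic energy above the separated molecules at ωB97M-V/def2-TZVP//B3LYP-D3(BJ)/def2-SVP in the gas phase lies 2.5 kcal/mol over the calculated value.

What happens if you keep the geometries and change the level? The barrier in electronic energy above the separated molecules in the gas phase, always with the saddle point and the minima on both sides as optimised at B3LYP-D3(BJ)/def2-SVP, comes to 2.2 kcal/mol at B3LYP-D3(BJ)/def2-SVP, 6.4 kcal/mol at B3LYP/6-31G(d), 8.3 kcal/mol at M06-2X/6-311+G(d,p), 4.5 kcal/mol at PBE0-D3(BJ)/def2-TZVP and 6.5 kcal/mol at ωB97M-V/def2-TZVP.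

Now take each level against the one that produced the geometries. Going from B3LYP-D3(BJ)/def2-SVP to B3LYP/6-31G(d)//B3LYP-D3(BJ)/def2-SVP, in electronic energy in the gas phase, raises the barrier, counted from the separated molecules, by 4.2 kcal/mol. Next, going from B3LYP-D3(BJ)/def2-SVP to M06-2X/6-311+G(d,p)//B3LYP-D3(BJ)/def2-SVP, in electronic energy in the gas phase, raises the barrier, counted from the separated molecules, by 6.1 kcal/mol. And the remaining one? Going from B3LYP-D3(BJ)/def2-SVP to PBE0-D3(BJ)/def2-TZVP//B3LYP-D3(BJ)/def2-SVP, in electronic energy in the gas phase, raises the barrier, counted from the separated molecules, by 2.3 kcal/mol.

What does a surrounding continuum do to the saddle point? Going from the gas phase to a conductor-like polarizable continuum model of acetonitrile at B3LYP-D3(BJ)/def2-SVP, in electronic energy, raises the barrier, counted from the separated molecules, by 2.5 kcal/mol. With the second model of that solvent, going from the gas phase to the SMD (solvation model based on density) continuum model of acetonitrile at B3LYP-D3(BJ)/def2-SVP, in electronic energy, raises the barrier, counted from the separated molecules, by 1.6 kcal/mol. Now change the solvent. Going from the gas phase to a conductor-like polarizable continuum model of toluene at B3LYP-D3(BJ)/def2-SVP, in electronic energy, raises the barrier, counted from the separated molecules, by 1.4 kcal/mol. Its second model completes the set: going from the gas phase to the SMD (solvation model based on density) continuum model of toluene at B3LYP-D3(BJ)/def2-SVP, in electronic energy, moves the barrier, counted from the separated molecules, by 0.8 kcal/mol, which counts as about the same.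

Where does the step lead? The calculation arrives at a -30.9 kcal/mol reaction energy in electronic energy between the minima at the two ends of the path at ωB97M-V/def2-TZVP//B3LYP-D3(BJ)/def2-SVP in the gas phase. It also shows a -30.4 kcal/mol reaction energy in electronic energy between the minima at the two ends of the path at B3LYP-D3(BJ)/def2-SVP in the gas phase. It likewise reports a -36.0 kcal/mol reaction energy in electronic energy between the separate, relaxed molecules of the two sides at ωB97M-V/def2-TZVP//B3LYP-D3(BJ)/def2-SVP in the gas phase.

The blind forecast of -30.0 kcal/mol for the reaction energy in electronic energy between the separate, relaxed molecules of the two sides at ωB97M-V/def2-TZVP//B3LYP-D3(BJ)/def2-SVP in the gas phase lies 6.0 kcal/mol over the calculated value.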